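Start with what the drawing settles, and trust nothing else yet. Both reactants, `COC(=O)O[C:8]1=[CH:5][C@H:9](c2ccccc2)[N:3]=[N:7][CH2:1]1` and `F[C:8]1=[CH:5][C@@H:9](c2ccccc2)[N:3]=[N:7][CH2:1]1`, are six-membered rings that hold a nitrogen-nitrogen double bond. Two bonds break, C9-N3 and C1-N7, and the two nitrogen atoms leave as dinitrogen. The phenyl group sits on C9, and C1 is a bare methylene. What differs is the group on C8: methoxycarbonyloxy in one member, fluoro in the other. C8 itself breaks no bond, yet it stands next to C1. C5-C8 drops to a single bond, N3-N7 rises to a triple bond, C8-C1 rises to a double bond, and C9-C5 rises to a double bond as well.

What could be argued from this alone? The forecaster reasoned that a group on C8 giving lone-pair density to the growing diene should ease the loss of dinitrogen. It thought fluorine a small and tightly held donor, and it reasoned that its inductive pull would work against the process. The forecaster judged the carbonate oxygen a softer donor that would feed the diene system more effectively. The forecaster expected the methoxycarbonyloxy member to have the lower barrier, and it guessed the size of the gap as well.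

Now the two barriers. Unless something else is named, an energy here is an electronic energy at ωB97M-V/def2-TZVP on geometries from B3LYP-D3(BJ)/def2-SVP in the gas phase, and a barrier is counted from the reactant at its lowest located minimum. The blind forecast that the methoxycarbonyloxy member would have the lower barrier does not hold: the barrier in electronic energy above the reactant at its lowest located minimum at ωB97M-V/def2-TZVP//B3LYP-D3(BJ)/def2-SVP in the gas phase for the methoxycarbonyloxy member, 11.7 kcal/mol, is higher than that for the fluoro member, 10.1 kcal/mol. The margin next. The blind forecast of 1.5 kcal/mol for the gap by which the methoxycarbonyloxy member would lie below the other, both barriers taken in electronic energy above the reactant at its lowest located minimum at ωB97M-V/def2-TZVP//B3LYP-D3(BJ)/def2-SVP in the gas phase, came out 3.1 kcal/mol too large. Read from one member across to the other, the barrier in electronic energy above the reactant at its lowest located minimum at ωB97M-V/def2-TZVP//B3LYP-D3(BJ)/def2-SVP in the gas phase of the fluoro member lies 1.6 kcal/mol below that of the methoxycarbonyloxy member.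

A barrier alone says nothing about the structure at the saddle point, so that has to be examined next. One definition comes ahead of it: by bond order is meant the Wiberg bond order in the IAO basis, by charge the IAO charge, at B3LYP-D3(BJ)/def2-SVP. Where on the path does each transition state sit? The transition state is early in both members. How far have C1-N7, beside the changed group, and C9-N3, on the phenyl side, come, how evenly do they go, and what charge sits on C1, C9, N7 and N3? The two members are about the same in the mean share of their change in bond order that the two breaking bonds have made, the charge on C9, the charge on C1, the charge on N7, the charge on N3 and the synchronicity, all at the transition state.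

Where does the step end, once the diene and dinitrogen have separated? The reaction energy in electronic energy between the separate, relaxed molecules of the two sides at ωB97M-V/def2-TZVP//B3LYP-D3(BJ)/def2-SVP in the gas phase for the methoxycarbonyloxy member, -38.9 kcal/mol, is higher than that for the fluoro member, -42.8 kcal/mol.

And at the level that supplied the geometries? The barrier in electronic energy above the reactant at its lowest located minimum at B3LYP-D3(BJ)/def2-SVP in the gas phase for the fluoro member, 7.2 kcal/mol, is lower than that for the methoxycarbonyloxy member, 8.6 kcal/mol.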